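The ring in which the bonds change comes from this reaction: `Clc1ccccc1[N:5]=[N+:2]=[N-:1].C/[CH:7]=[CH:9]\[N+](=O)[O-]>>C[C@@H:7]1[N:1]=[N:2][N:5](c2ccccc2Cl)[C@@H:9]1[N+](=O)[O-]`. Five atoms make it up at the transition state: N1, N2 and N5 of the azide, C7 and C9 of the alkene. As drawn, from left to right, this step is a 1,3-dipolar cycloaddition of an azide to an alkene. Two bonds form, N5-C9 and N1-C7, and the ring closes. N5 carries the chlorinated benzene ring, C7 the methyl group and C9 the nitro group. C9-C7 drops to a single bond, and so does N5-N2.

How high is the climb to this saddle point, and which number deserves the name of barrier? Here the level is ωB97M-V/def2-TZVP//B3LYP-D3(BJ)/def2-SVP in the gas phase, energies are told in electronic energy and a barrier is measured from the separated molecules, save where something else is named. On that footing the step has a barrier that comes to 16.2 kcal/mol in electronic energy above the separated molecules at ωB97M-V/def2-TZVP//B3LYP-D3(BJ)/def2-SVP in the gas phase.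

The first correction to that bare figure is the zero-point energy, and the step then shows a barrier that comes to 17.5 kcal/mol in electronic energy with zero-point energy above the separated molecules at ωB97M-V/def2-TZVP//B3LYP-D3(BJ)/def2-SVP in the gas phase. Next comes a barrier that comes to 16.8 kcal/mol in enthalpy above the separated molecules at ωB97M-V/def2-TZVP//B3LYP-D3(BJ)/def2-SVP in the gas phase. The free energy of activation is the free-energy gap between the transition state and the separated reactants, the quantity that goes into the rate of a step. For this saddle point the calculation finds a barrier that comes to 32.2 kcal/mol in free energy (harmonic, 1 atm) above the separated molecules at ωB97M-V/def2-TZVP//B3LYP-D3(BJ)/def2-SVP in the gas phase. Seen from the method that built the geometries, the barrier, counted from the separated molecules, rises by 16.0 kcal/mol when free energy (harmonic, 1 atm) takes the place of electronic energy at B3LYP-D3(BJ)/def2-SVP in the gas phase. The low modes get a separate treatment next, and the step shows a barrier that comes to 32.3 kcal/mol in free energy (low modes after Grimme, 1 atm) above the separated molecules at ωB97M-V/def2-TZVP//B3LYP-D3(BJ)/def2-SVP in the gas phase. Then the standard state changes. With harmonic modes the step has a barrier that comes to 30.3 kcal/mol in free energy (harmonic, 1 M) above the separated molecules at ωB97M-V/def2-TZVP//B3LYP-D3(BJ)/def2-SVP in the gas phase. With the low modes treated apart it has a barrier that comes to 30.4 kcal/mol in free energy (low modes after Grimme, 1 M) above the separated molecules at ωB97M-V/def2-TZVP//B3LYP-D3(BJ)/def2-SVP in the gas phase.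

Now the geometries stay and the method changes. Across the four methods, the barrier in electronic energy above the separated molecules in the gas phase, always with the saddle point and the minima on both sides as optimised at B3LYP-D3(BJ)/def2-SVP, comes to 10.3 kcal/mol at B3LYP-D3(BJ)/def2-SVP, 18.8 kcal/mol at M06-2X/def2-TZVP, 15.0 kcal/mol at ωB97X-D/def2-SVP and 16.2 kcal/mol at ωB97M-V/def2-TZVP. Taking the optimising method as the reference, going from B3LYP-D3(BJ)/def2-SVP to M06-2X/def2-TZVP//B3LYP-D3(BJ)/def2-SVP, in electronic energy in the gas phase, raises the barrier, counted from the separated molecules, by 8.5 kcal/mol. On that same reference, going from B3LYP-D3(BJ)/def2-SVP to ωB97X-D/def2-SVP//B3LYP-D3(BJ)/def2-SVP, in electronic energy in the gas phase, raises the barrier, counted from the separated molecules, by 4.7 kcal/mol.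

Where does the step lead? The step shows a reaction energy that comes to -17.1 kcal/mol in electronic energy between the minima at the two ends of the path at B3LYP-D3(BJ)/def2-SVP in the gas phase. It has a reaction energy that comes to -25.9 kcal/mol in electronic energy between the minima at the two ends of the path at ωB97M-V/def2-TZVP//B3LYP-D3(BJ)/def2-SVP in the gas phase.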